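I start with the drawing. Here is the step: `N#Cc1cccc([C:4]#[N+:3][CH2-:1])c1.N#CC[N:9]=[CH2:7]>>N#CC[N:9]1[CH2:1][N:3]=[C:4](c2cccc(C#N)c2)[CH2:7]1`. C4 carries a benzene ring, and that ring bears a cyano group meta to C4. C4 is triple-bonded to N3, which has a formal positive charge. N3 is joined to C1, a methylene end with a formal negative charge. In the other molecule, C7 is a methylene end, double-bonded to N9. N9 carries a methylene group that bears the other cyano group.

As drawn, from left to right, this step is a 1,3-dipolar cycloaddition of a nitrile ylide to an imine.

Now the bonds. The new bonds are C4-C7 and C1-N9. C7-N9 drops to a single bond, and N3-C4 drops to a double bond. The product has a five-membered ring.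

How high is the barrier of this step? Which kind of energy does that height belong to? From which zero do I count it? I take these one at a time.

I fix the convention now: unless the sentence names something else, read every energy as electronic energy at ωB97M-V/def2-TZVP on geometries from B3LYP-D3(BJ)/def2-SVP in the gas phase and every barrier as measured from the separated molecules. The step has a 2.5 kcal/mol barrier at ωB97M-V/def2-TZVP//B3LYP-D3(BJ)/def2-SVP in the gas phase, in electronic energy, above the separated molecules. Zero-point energy comes in next, and I write down a 3.8 kcal/mol barrier at ωB97M-V/def2-TZVP//B3LYP-D3(BJ)/def2-SVP in the gas phase, in electronic energy with zero-point energy, above the separated molecules. Enthalpy is my next kind, and the step carries a 3.3 kcal/mol barrier at ωB97M-V/def2-TZVP//B3LYP-D3(BJ)/def2-SVP in the gas phase, in enthalpy, above the separated molecules.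

The free energy of activation is the Gibbs free energy of the transition state minus that of the starting point, at a stated temperature and standard state.

I take the free energy now, and the step stands at a 16.3 kcal/mol barrier at ωB97M-V/def2-TZVP//B3LYP-D3(BJ)/def2-SVP in the gas phase, in free energy (harmonic, 1 atm), above the separated molecules. I change the treatment of the low modes and note a 17.5 kcal/mol barrier at ωB97M-V/def2-TZVP//B3LYP-D3(BJ)/def2-SVP in the gas phase, in free energy (low modes after Grimme, 1 atm), above the separated molecules. Then I switch the standard state and return to the harmonic count, which gives a 14.4 kcal/mol barrier at ωB97M-V/def2-TZVP//B3LYP-D3(BJ)/def2-SVP in the gas phase, in free energy (harmonic, 1 M), above the separated molecules. The same switch on the other treatment brings a 15.6 kcal/mol barrier at ωB97M-V/def2-TZVP//B3LYP-D3(BJ)/def2-SVP in the gas phase, in free energy (low modes after Grimme, 1 M), above the separated molecules.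

Every count so far began at the separated molecules. I turn to a second starting point and read a 10.0 kcal/mol barrier at ωB97M-V/def2-TZVP//B3LYP-D3(BJ)/def2-SVP in the gas phase, in electronic energy, above the complex of the two partners. For free energy, the same complex gives an 11.6 kcal/mol barrier at ωB97M-V/def2-TZVP//B3LYP-D3(BJ)/def2-SVP in the gas phase, in free energy (harmonic, 1 M), above the complex of the two partners.

How far apart do the two zeros lie? Counted from the complex of the two partners the barrier in electronic energy at B3LYP-D3(BJ)/def2-SVP in the gas phase is 9.4 kcal/mol higher than counted from the separated molecules. Keep basis-set superposition in mind: with a double-zeta basis, partners that sit close use each other's basis functions, so the complex and the saddle point both come out a few kcal/mol too low relative to the separated molecules.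

Where does the step lead? The path shows a reaction energy of -56.9 kcal/mol at B3LYP-D3(BJ)/def2-SVP in the gas phase, in electronic energy, between the minima at the two ends of the path. The step has a reaction energy of -63.1 kcal/mol at ωB97M-V/def2-TZVP//B3LYP-D3(BJ)/def2-SVP in the gas phase, in electronic energy, between the minima at the two ends of the path.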